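`CC[C:1]#[N+:5][O-:3].COC(=O)[C:9]#[C:2]C(F)(F)F`

Notes for later, on what "the barrier" means for one saddle point.

The ring in which the bonds change has five atoms: C1, N5 and O3 come from `CC[C:1]#[N+:5][O-:3]`, C2 and C9 from `COC(=O)[C:9]#[C:2]C(F)(F)F`. C1 carries the ethyl group. On the alkyne, C9 carries the ester group and C2 the trifluoromethyl group. Two bonds form, C1-C9 and O3-C2, and they close the ring of `CC[c:1]1[n:5][o:3][c:2](C(F)(F)F)[c:9]1C(=O)OC`, where the trifluoromethyl group stands on the carbon next to the ring oxygen O3 and the ester group on the carbon between the two other substituted ring positions.

The step drawn here, read from left to right, is a 1,3-dipolar cycloaddition of a nitrile oxide to an alkyne.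

So what do I write down as its barrier? How high is it in bare electronic energy? Where does it land once zero-point energy, enthalpy and free energy come in, and what do the low modes and the standard state do to it? What do other levels give on the same geometries, and what happens with a continuum solvent around the molecules?

To have one fixed reference: barriers are counted from the separated molecules; unless something else is named they are given in electronic energy, in the gas phase, at ωB97M-V/def2-TZVP//B3LYP-D3(BJ)/def2-SVP. For the step itself, the calculation gives a 7.8 kcal/mol barrier in electronic energy above the separated molecules at ωB97M-V/def2-TZVP//B3LYP-D3(BJ)/def2-SVP in the gas phase.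

Now through the kinds of energy on that saddle point. Each kind gets two entries in these notes: the barrier itself, then its shift on the level of the geometry.

Zero-point energy comes in with an 8.5 kcal/mol barrier in electronic energy with zero-point energy above the separated molecules at ωB97M-V/def2-TZVP//B3LYP-D3(BJ)/def2-SVP in the gas phase. As the second entry, going from electronic energy to electronic energy with zero-point energy at B3LYP-D3(BJ)/def2-SVP in the gas phase moves the barrier, counted from the separated molecules, by 0.6 kcal/mol, which counts as about the same.

Enthalpy stands at an 8.1 kcal/mol barrier in enthalpy above the separated molecules at ωB97M-V/def2-TZVP//B3LYP-D3(BJ)/def2-SVP in the gas phase. For this kind, going from electronic energy to enthalpy at B3LYP-D3(BJ)/def2-SVP in the gas phase moves the barrier, counted from the separated molecules, by 0.3 kcal/mol, which counts as about the same.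

Free energy is next, and the step carries a 21.9 kcal/mol barrier in free energy (harmonic, 1 atm) above the separated molecules at ωB97M-V/def2-TZVP//B3LYP-D3(BJ)/def2-SVP in the gas phase. Its shift entry: going from electronic energy to free energy (harmonic, 1 atm) at B3LYP-D3(BJ)/def2-SVP in the gas phase raises the barrier, counted from the separated molecules, by 14.1 kcal/mol.

A separate treatment of the soft vibrations brings a 22.5 kcal/mol barrier in free energy (low modes after Grimme, 1 atm) above the separated molecules at ωB97M-V/def2-TZVP//B3LYP-D3(BJ)/def2-SVP in the gas phase. Alongside it, going from electronic energy to free energy (low modes after Grimme, 1 atm) at B3LYP-D3(BJ)/def2-SVP in the gas phase raises the barrier, counted from the separated molecules, by 14.6 kcal/mol.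

For dissolved molecules, the standard state of a free energy is the reference concentration at which every species is taken to stand.

On that reference the step has a 20.1 kcal/mol barrier in free energy (harmonic, 1 M) above the separated molecules at ωB97M-V/def2-TZVP//B3LYP-D3(BJ)/def2-SVP in the gas phase. Beside it goes the shift: going from electronic energy to free energy (harmonic, 1 M) at B3LYP-D3(BJ)/def2-SVP in the gas phase raises the barrier, counted from the separated molecules, by 12.2 kcal/mol.

The same switch of reference, with the soft vibrations treated separately again, leaves a 20.6 kcal/mol barrier in free energy (low modes after Grimme, 1 M) above the separated molecules at ωB97M-V/def2-TZVP//B3LYP-D3(BJ)/def2-SVP in the gas phase. Its partner entry: going from electronic energy to free energy (low modes after Grimme, 1 M) at B3LYP-D3(BJ)/def2-SVP in the gas phase raises the barrier, counted from the separated molecules, by 12.7 kcal/mol.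

Next, hold the geometries fixed and swap only the method for the energy. Side by side, the barrier in electronic energy above the separated molecules in the gas phase, always with the saddle point and the minima on both sides as optimised at B3LYP-D3(BJ)/def2-SVP, comes to 4.4 kcal/mol at B3LYP-D3(BJ)/def2-SVP, 10.7 kcal/mol at M06-2X/def2-TZVP, 9.6 kcal/mol at ωB97X-D/6-311+G(d,p) and 7.8 kcal/mol at ωB97M-V/def2-TZVP. Against the level of the geometry, going from B3LYP-D3(BJ)/def2-SVP to M06-2X/def2-TZVP//B3LYP-D3(BJ)/def2-SVP, in electronic energy in the gas phase, raises the barrier, counted from the separated molecules, by 6.3 kcal/mol. Likewise, going from B3LYP-D3(BJ)/def2-SVP to ωB97X-D/6-311+G(d,p)//B3LYP-D3(BJ)/def2-SVP, in electronic energy in the gas phase, raises the barrier, counted from the separated molecules, by 5.2 kcal/mol.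

Last come the continuum solvents, three entries. To start with, going from the gas phase to a conductor-like polarizable continuum model of acetonitrile at B3LYP-D3(BJ)/def2-SVP, in electronic energy, raises the barrier, counted from the separated molecules, by 1.9 kcal/mol. Then, going from the gas phase to the SMD (solvation model based on density) continuum model of acetonitrile at B3LYP-D3(BJ)/def2-SVP, in electronic energy, raises the barrier, counted from the separated molecules, by 1.8 kcal/mol. Finally, going from the gas phase to the SMD (solvation model based on density) continuum model of toluene at B3LYP-D3(BJ)/def2-SVP, in electronic energy, raises the barrier, counted from the separated molecules, by 1.9 kcal/mol.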